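`[H]/N=[C:3](/C)[NH2:7].N/[CH:1]=[CH:5]\N`

The bonds to be made and broken, between the labelled atoms C3, C1, N7 and C5, stand in the reaction as drawn: `[H]/N=[C:3](/C)[NH2:7].N/[CH:1]=[CH:5]\N>>[H]/N=[C:3](/C)[C@H:1](N)[CH:5](N)[NH2:7]`. A carbon-carbon bond forms, a carbon-nitrogen bond forms, a carbon-nitrogen bond breaks and a carbon-carbon double bond becomes a single bond: this pattern the step shares with the other members of its class, steps that start from two molecules, all from a public data set, all recomputed alike. The class takes in which changing bonds share an atom and leaves out all else in a structure; in size the members go up to 10 non-hydrogen atoms. In `[H]/N=[C:3](/C)[NH2:7]`, an amidine, C3 bears a methyl group, an imine nitrogen with its hydrogen, and the amino nitrogen N7. In `N/[CH:1]=[CH:5]\N`, a diaminoethene, C1 and C5 share the double bond, and each of them bears one amino group and one hydrogen. The two molecules bring four non-hydrogen atoms each, and all the structures are drawn without formal charges. C3-N7 breaks and N7-C5 forms, which carries N7 with its two hydrogens from C3 to C5. In the same step C3-C1 forms, joining the two molecules, and C5-C1 drops to a single bond. At the saddle point the reacting atoms form a ring of four atoms, in the sequence C3, N7, C5, C1. The product, `[H]/N=[C:3](/C)[C@H:1](N)[CH:5](N)[NH2:7]`, is one open-chain molecule: C3 now bears C1 where it bore N7, C1 bears C3, an amino group and a hydrogen, and C5 bears two amino groups and a hydrogen. C1 is drawn there as a stereocentre, with one configuration given. Barriers from the separated molecules, in electronic energy, in the gas phase, on geometries optimised at B3LYP-D3(BJ)/def2-SVP. This step's barrier is 50.9 kcal/mol at B3LYP-D3(BJ)/def2-SVP and 53.7 kcal/mol at ωB97M-V/def2-TZVP: it moves by +2.8 kcal/mol. Its class, 217 steps computed alike, has a median of +3.7 kcal/mol for that change, with eight of ten from +2.1 kcal/mol to +5.5 kcal/mol: this step lies inside that span. The barrier at ωB97M-V/def2-TZVP of a next step computed alike is estimated by its barrier at B3LYP-D3(BJ)/def2-SVP with the class's median added, give or take 1.8 kcal/mol: in the class itself that held for eight of ten or more of the steps. Left as it stands, this step's 50.9 kcal/mol at B3LYP-D3(BJ)/def2-SVP lies 2.8 kcal/mol from its barrier at ωB97M-V/def2-TZVP; with the median added the sum reads 54.6 kcal/mol and misses by 0.9 kcal/mol: within the allowance. This step is one of the 217 steps counted.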